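Bonds to make and break in `C[N+:6](=[CH2:1])[CH-:5]/[CH:9]=[CH:10]\[CH3:2]>>C[N:6]([CH3:1])/[CH:5]=[CH:9]\[CH:10]=[CH2:2]`: H2-C1 is the new bond, H2-C2 is lost. As drawn, from left to right, this step is a [1,6] shift of hydrogen from a methyl group, cis to the dipole on the far carbon of the vinyl group, to the methylene end of a vinyl azomethine ylide, giving an N-methyl-1-aminodiene. On the left stands `[CH2:1]=[N+:6](C)[CH-:5]/[CH:9]=[CH:10]\[CH3:2]`, the ylide: neutral overall, with a formal plus charge on N6 and a formal minus charge on C5. N6-C1 is drawn double there, and C1 is a methylene end with two hydrogens of its own; H2 becomes its third. C2 is the methyl carbon on C10, holding H2 and two further hydrogens, and it ends up as the terminal methylene of the diene. On the right stands `[CH2:2]=[CH:10]/[CH:9]=[CH:5]\[N:6](C)[CH3:1]`, the aminodiene, with no formal charges anywhere. N6-C1 drops to a single bond, leaving C1 as a second methyl group on N6. C5-C9 rises to a double bond and C2-C10 rises to a double bond, while C10-C9 drops to a single bond. The diene chain reads C5, C9, C10, C2, with N6 on C5, drawn cis to C10 across C5-C9. For both reaction energies the reactant side's energy is taken off the product side's: a difference between the reactant and the product, each at its lowest located minimum; a single level serves throughout, B3LYP-D3(BJ)/def2-SVP in the gas phase, for geometries and harmonic frequencies too; in this class one molecule becomes another; each species counts as an ideal gas at 1 atm, 298.15 K; what is called the entropy term is minus the temperature times the change of entropy: plus where entropy is lost, minus where it is gained. In electronic energy the reaction energy is -22.1 kcal/mol, in free energy -20.5 kcal/mol: this step's correction comes to +1.6 kcal/mol. +0.7 kcal/mol is the entropy term by itself: with the count of molecules unchanged, translation carries over and rotation nearly so; zero-point energy and thermal enthalpy account for the other +0.9 kcal/mol of the correction. Whatever the class, over 17,607 computed steps in which one molecule becomes another, the largest with 26 non-hydrogen atoms, the median of the corrections is +0.1 kcal/mol and four in five fall between -1.6 kcal/mol and +3.1 kcal/mol; where no class is known, the rule by the count of molecules adds nothing to the electronic reaction energy; keep a margin of 3.0 kcal/mol. +1.4 kcal/mol is the median correction of 127 counted steps of this one class; four in five of them lie from +0.3 kcal/mol to +2.5 kcal/mol; the step told here stands inside that range. The reaction energy in free energy of a further step of this class is estimated as its electronic reaction energy plus 1.4 kcal/mol, the margin being 1.1 kcal/mol, and at least four in five of the counted corrections lie that near the median; a margin here is on the correction alone, not on the reaction energy's own accuracy; a class whose margin is over half of its median (1.1 kcal/mol on 1.4 kcal/mol) settles the correction's sign in four cases of five and leaves its size between +0.3 kcal/mol and +2.5 kcal/mol: the sign carries over, the amount does not. Here the rule by the count of molecules leaves -22.1 kcal/mol as it stands, and the calculation gives -20.5 kcal/mol: a gap of 1.6 kcal/mol, inside that rule's margin of 3.0 kcal/mol. With the class's median instead, -22.1 kcal/mol plus 1.4 kcal/mol makes -20.7 kcal/mol, 0.2 kcal/mol away from the computed -20.5 kcal/mol, inside the class's margin of 1.1 kcal/mol; here the class's rule comes nearer.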